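What could the forecaster see, and what not? It saw the two drawn molecules, the product and the list of bonds that change. It saw no energy, no length and no bond order. The names have to be fixed at the outset: partner A is `[CH2:4]=[N:7]C`, which bears C4 and N7, and partner B is `C=[CH:2][NH:6]N`, which bears C2 and N6. The whole step is `C[N:7]=[CH2:4].C=[CH:2][NH:6]N>>C=[CH:2][N:7](C)[CH2:4][NH:6]N`, and the product is `C=CN(C)CNN`.

What can anyone read off the drawings? C4-N6 forms and N7-C2 forms, while N6-C2 breaks. C4-N7 is drawn double in partner A and drops to a single bond in the product. The four atoms C4, N7, C2 and N6 carry every change, so the reacting atoms close a ring of four.

From this ring the forecaster reasoned toward a height. It reasoned that the vinyl carbon would have to bridge both nitrogen atoms at once with poor overlap. The forecaster argued that the double bond of the imine would have to be given up in the same motion. It thought that neither the amino group on N6 nor the methyl group on N7 would help the four-centre arrangement. It expected the lone pair on N6 to make the attack on C4 reasonably easy. On lengths, the forecaster pictured the two partial bonds to C2 as stretched and close to each other in length, and it expected the forming one to be slightly the longer. On position, the forecaster held that bond making and bond breaking at C2 would run nearly in parallel, so it guessed a central transition state.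

What has to be known about the geometry of the saddle point? The calculation gives C4-N6 at 1.55 Å and N7-C2 at 1.83 Å and N6-C2 at 1.55 Å at the transition state. Against which ends should these be held? The calculation gives N6-C2 measuring 1.38 Å at the reactant end of the path, and the new link to C2 ends as N7-C2 measuring 1.38 Å at the product end of the path.

How far has each bond gone? A convention is needed for that question: bond orders are Wiberg bond orders in the IAO basis and charges are IAO charges, at B3LYP-D3(BJ)/def2-SVP. By that count C4-N6 has made 83% of its change in bond order at the transition state, and N7-C2 has made 46% of its change in bond order. For the breaking bond, N6-C2 has made 31% of its change in bond order. Across the set, on average the three forming and breaking bonds stand at 53% of their change in bond order. On the sequence, along the path C4-N6 changes before N7-C2, and along the path N6-C2 lags behind C4-N6.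

How high is the climb, and counted from where? The convention comes next: barriers are counted from the complex of the two partners; unless something else is named they are given in electronic energy, in the gas phase, at ωB97M-V/def2-TZVP//B3LYP-D3(BJ)/def2-SVP. The calculation gives a 54.2 kcal/mol barrier in electronic energy above the complex of the two partners at ωB97M-V/def2-TZVP//B3LYP-D3(BJ)/def2-SVP in the gas phase. For the other side of the path it gives a reaction energy of -16.3 kcal/mol in electronic energy between the minima at the two ends of the path at ωB97M-V/def2-TZVP//B3LYP-D3(BJ)/def2-SVP in the gas phase.

Now the guesses, item by item. On the height: the blind forecast of 42.0 kcal/mol for the barrier in electronic energy above the complex of the two partners at ωB97M-V/def2-TZVP//B3LYP-D3(BJ)/def2-SVP in the gas phase came out 12.2 kcal/mol too low. On the forming bond to C2: the blind forecast of 2.05 Å for N7-C2 at the transition state came out 0.22 Å too long. On the breaking bond: the forecast of 1.95 Å for N6-C2 came out 0.40 Å too long. On the place of the saddle point: the blind forecast that the transition state would be central holds: the saddle point is central.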